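`C[C:2]1=[N:3][CH:1](C)[C:9]1=O`

Four atoms carry all the change here: C1, N3, C2 and C9, and at the saddle point these reacting atoms form a ring of four. The starting material `C[C:2]1=[N:3][CH:1](C)[C:9]1=O` has C1 bonded to both N3 and C9, with a methyl group on C1 and another on C2, and the carbonyl oxygen on C9. In the product `C[C:2](/[N:3]=[CH:1]\C)=[C:9]=O` the chain is open. C1-C9 breaks. C2-C9 rises to a double bond, C2-N3 drops to a single bond, and C1-N3 rises to a double bond. So one bond is given up and three others are redrawn, and what was a ring ketone ends as a carbon-carbon-oxygen cumulated unit at C9 with an open imine at C1.

A chemist who reads such a barrier in a paper wants to know what it is tied to. Barriers are counted from the minimum at the reactant end of the path; unless something else is named they are given in electronic energy, in the gas phase, at B3LYP-D3(BJ)/def2-SVP. The geometries were found at that level, and every other level is a single point on them. How far does the barrier move when the level changes? Which way does each change go?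

The shifts come before the barriers. With the dispersion term taken off, set against B3LYP-D3(BJ)/def2-SVP, B3LYP/def2-SVP//B3LYP-D3(BJ)/def2-SVP moves the barrier, counted from the minimum at the reactant end of the path, by 0.6 kcal/mol, which counts as about the same, both in electronic energy in the gas phase. Going on to the next level, set against B3LYP-D3(BJ)/def2-SVP, M06-2X/def2-TZVP//B3LYP-D3(BJ)/def2-SVP raises the barrier, counted from the minimum at the reactant end of the path, by 4.8 kcal/mol, both in electronic energy in the gas phase. For the remaining level, set against B3LYP-D3(BJ)/def2-SVP, ωB97M-V/def2-TZVP//B3LYP-D3(BJ)/def2-SVP raises the barrier, counted from the minimum at the reactant end of the path, by 5.6 kcal/mol, both in electronic energy in the gas phase.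

Now the heights themselves, in the same order. The calculation gives this picture of the ring opening: with the saddle point and the minima on both sides kept as optimised at B3LYP-D3(BJ)/def2-SVP, the barrier in electronic energy above the minimum at the reactant end of the path in the gas phase comes to 35.0 kcal/mol at B3LYP-D3(BJ)/def2-SVP, 35.6 kcal/mol at B3LYP/def2-SVP, 39.8 kcal/mol at M06-2X/def2-TZVP and 40.6 kcal/mol at ωB97M-V/def2-TZVP.

What about the two ends of the path? At the geometry's own level the calculation gives a reaction energy of 3.5 kcal/mol in electronic energy between the minima at the two ends of the path at B3LYP-D3(BJ)/def2-SVP in the gas phase. Next comes a reaction energy of 4.1 kcal/mol in electronic energy between the minima at the two ends of the path at B3LYP/def2-SVP//B3LYP-D3(BJ)/def2-SVP in the gas phase. Then the calculation gives a reaction energy of 4.9 kcal/mol in electronic energy between the minima at the two ends of the path at M06-2X/def2-TZVP//B3LYP-D3(BJ)/def2-SVP in the gas phase. The list closes with a reaction energy of 8.6 kcal/mol in electronic energy between the minima at the two ends of the path at ωB97M-V/def2-TZVP//B3LYP-D3(BJ)/def2-SVP in the gas phase.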